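Start with me at the reactant end of the path, and read the structures as drawn. Here is the reaction, from left to right: `C/[CH:4]=[CH:2]/[CH-:7][N+:9](c1cccc(C(F)(F)F)c1)=[CH2:6]>>C[C@H:4]1[CH2:6][N:9](c2cccc(C(F)(F)F)c2)[CH:7]=[CH:2]1`. As drawn, from left to right, this step is a 1,5-electrocyclisation of a C-vinyl azomethine ylide.

Take the left-hand side atom by atom. N9 carries the formal positive charge and bears a benzene ring with a trifluoromethyl group on it. N9 has a double bond to C6, a methylene end. C7, bonded to N9, carries the formal negative charge. From C7 a single bond runs to C2, C2 has a double bond to C4, and C4 bears the methyl group. So you have a chain of five atoms, C6, N9, C7, C2 and C4, and its two ends are unbonded.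

Now the right-hand side. The product has no formal charges and holds a five-membered ring. N9 is bonded there to C6, C7 and its benzene ring, and the trifluoromethyl group stays where it was.

Compare the two sides and you can read the changes off the drawing. C6-C4 is the new bond, and it closes the ring, joining the methylene end to the carbon with the methyl group. C7-C2 rises to a double bond. N9-C6 drops to a single bond. C2-C4 drops to a single bond as well.

That is the drawing, and now we walk the path. You need two conventions for this. For everything that comes, unless something else is named, barriers are counted from the minimum at the reactant end of the path and given in electronic energy, in the gas phase, at B3LYP-D3(BJ)/def2-SVP. Likewise, the bond orders are of Wiberg's kind, in the IAO basis and the charges are IAO charges.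

Look at the two atoms of the new bond, C6 and C4. Once 1% of the stretch of the path in which the bonds change lies behind, the electronic energy at B3LYP-D3(BJ)/def2-SVP in the gas phase has come to 4.7 kcal/mol above the minimum at the reactant end of the path; C6-C4 measures 2.91 Å (bond order 0.21).

Where does the transition state lie? The transition state lies at 42% of the stretch of the path in which the bonds change. How high is the climb to it? You find a barrier that comes to 8.4 kcal/mol above the minimum at the reactant end of the path, in electronic energy at B3LYP-D3(BJ)/def2-SVP in the gas phase. Right beside it stands a barrier that comes to 7.9 kcal/mol above the minimum at the reactant end of the path, in electronic energy at ωB97M-V/def2-TZVP//B3LYP-D3(BJ)/def2-SVP in the gas phase. And how far has the bond change come at that saddle point? Judged by how far the bond change has come at the transition state, 30% (under 40% early, over 60% late), the transition state is early; the per cent of the stretch says where it lies on the way, which is another measure. Along the path the bonds change in one stage.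

Where does the change in C6-C4 reach its midpoint? C6-C4 has made half of its change by 56% of the stretch of the path in which the bonds change. Stay with C6-C4 and keep your eye on its length and bond order. Once 50% of the stretch of the path in which the bonds change lies behind, the electronic energy at B3LYP-D3(BJ)/def2-SVP in the gas phase has come to 7.9 kcal/mol above the minimum at the reactant end of the path; C6-C4 measures 2.41 Å (bond order 0.51).

The point at 50% of that stretch is not the path's end: its energy stands 51.5 kcal/mol above the minimum at the product end of the path. The calculation gives a reaction energy that comes to -43.6 kcal/mol between the minima at the two ends of the path, in electronic energy at B3LYP-D3(BJ)/def2-SVP in the gas phase.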